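`O=[CH:4][CH2:6]O.C/[CH:5]=[N:1]\O`

The aldehyde carbon C4 of `O=[CH:4][CH2:6]O` carries the carbonyl oxygen and a hydrogen, and it is joined to C6, a methylene carbon that bears a hydroxyl group. In `C/[CH:5]=[N:1]\O` the oxime carbon C5 carries a methyl group and a hydrogen, and its double bond leads to N1, which bears a hydroxyl group. The step as drawn is `O=[CH:4][CH2:6]O.C/[CH:5]=[N:1]\O>>C[C@@H:5]([N:1](O)[CH:4]=O)[CH2:6]O`. C6-C5 forms, C4-N1 forms, C6-C4 breaks and C5-N1 drops to a single bond. C6 thus moves from C4 to C5 with its hydroxyl group, and C4 stays on as a formyl group on N1.

From the structures one would expect the lone pair on N1 to make it the most nucleophilic site and the aldehyde carbon C4 to be electrophilic. The forecaster reasoned that N1 would approach C4 first, as in the addition of a hydroxylamine derivative to an aldehyde. The forecaster mistakenly took that addition to relay electron density toward C5, though such an addition draws density away from that carbon, and expected that C5 would then accept the migrating C6. The breaking of C6-C4 and the making of C6-C5 were expected to come once C4-N1 was largely in place. The forecaster concluded that the transition state would be late and that the path would run in two stages through one saddle point. Since a carbon-carbon single bond would have to be cut in a four-membered array, the barrier should be very high.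

Unless something else is named, an energy here is an electronic energy at B3LYP-D3(BJ)/def2-SVP in the gas phase, and a barrier is counted from the complex of the two partners. Charges are IAO charges and bond orders are Wiberg bond orders in the IAO basis.

Where does the transition state lie? The transition state comes at 43% of the stretch of the path in which the bonds change. At this saddle point C6 and C4 are the atoms to look at: at 43% of the stretch of the path in which the bonds change the electronic energy at B3LYP-D3(BJ)/def2-SVP in the gas phase is 70.7 kcal/mol above the complex of the two partners, with C6-C5 at 2.33 Å (bond order 0.23), C4-N1 at 1.58 Å (0.74), C6-C4 at 2.00 Å (0.49). The blind forecast that the transition state would be late does not hold: judged by how far the bond changes have come, the transition state is central. The height of this saddle point comes out as a barrier of 70.7 kcal/mol in electronic energy above the complex of the two partners at B3LYP-D3(BJ)/def2-SVP in the gas phase. Beside it stands a barrier of 71.5 kcal/mol in electronic energy above the complex of the two partners at ωB97M-V/def2-TZVP//B3LYP-D3(BJ)/def2-SVP in the gas phase. On the height of the saddle point, the blind forecast of 58.0 kcal/mol for the barrier in electronic energy above the complex of the two partners at B3LYP-D3(BJ)/def2-SVP in the gas phase lies 12.7 kcal/mol under the calculated value.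

In what sequence do C4-N1 and C6-C5 change? The blind forecast that C4-N1 would change before C6-C5 along the path has the numbers leaning its way: they put C4-N1 ahead, though not by enough on every measure for a firm call. Where along the stretch does each bond reach the midpoint of its change? C4-N1 reaches half of its change at 36% of the stretch of the path in which the bonds change; C6-C4 reaches half of its change at 42% of that stretch; C6-C5 reaches half of its change at 54% of that stretch. At the transition state, C6-C5 is less advanced than C4-N1, and C6-C4 is further along than C6-C5 at the transition state. For the shape of the path, the blind forecast that the path would run in two stages does not hold: the path has a single stage.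

Toward the close of the stretch the same atoms C6 and C4 come up again: at 98% of the stretch of the path in which the bonds change the electronic energy at B3LYP-D3(BJ)/def2-SVP in the gas phase is 11.7 kcal/mol above the complex of the two partners, with C6-C5 at 1.60 Å (bond order 0.95), C4-N1 at 1.39 Å (1.10), C6-C4 at 2.52 Å (0.01). At 98% of that stretch the path is not yet at its end: the energy there lies 28.9 kcal/mol above the minimum at the product end of the path. The calculation gives the step a reaction energy of -17.2 kcal/mol in electronic energy between the minima at the two ends of the path at B3LYP-D3(BJ)/def2-SVP in the gas phase.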